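Which bonds change in `C[C:7]1=[C:5](Oc2ccccc2)[C:9](=O)[C:2](=[O:1])[N:6]1C>>C/[C:7]([C:5](Oc1ccccc1)=[C:9]=O)=[N:6]\C.[C-:2]#[O+:1]`, and what can be said about the barrier of this step?

Two bonds have to be broken, N6-C2 and C2-C9, and no new bond between separate atoms has to be made. The step drawn here, read from left to right, is a loss of carbon monoxide from a pyrrole-2,3-dione to an imidoylketene.

Let us take the reactant `C[C:7]1=[C:5](Oc2ccccc2)[C:9](=O)[C:2](=[O:1])[N:6]1C` piece by piece. It holds one five-membered ring, made of N6, C2, C9, C5 and C7. N6 is the ring nitrogen; it is bonded to C2 and to C7 and bears a methyl group. C2 carries O1 as a carbonyl oxygen, and C9, its neighbour in the ring, carries a carbonyl oxygen of its own. C5 and C7 are the two ring carbons joined by a double bond. C5 bears a phenoxy group through its oxygen, and C7 bears a methyl group.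

Now the changes. With N6-C2 and C2-C9 broken, the ring is open and C2 stands alone with O1. C2-O1 rises to a triple bond, and that pair is carbon monoxide, `[C-]#[O+]`. The open chain that remains is `C/[N:6]=[C:7](\C)[C:5](=[C:9]=O)Oc1ccccc1`. In it, N6-C7 rises to a double bond, C5-C7 drops to a single bond and C9-C5 rises to a double bond. C9 now bears a double bond on each side, one to C5 and one to its oxygen, and N6 now bears only its methyl group and C7.

Both barriers are electronic energies in the gas phase, counted from the reactant at its lowest located minimum, on geometries from B3LYP-D3(BJ)/def2-SVP. 51.3 kcal/mol at B3LYP/def2-SVP, 50.4 kcal/mol at B3LYP-D3(BJ)/def2-SVP: this step's barrier moves by -0.9 kcal/mol between the two. Its class, 125 steps computed alike, has a median of -0.6 kcal/mol for that change, with eight of ten from -1.1 kcal/mol to -0.2 kcal/mol: this step lies inside that span. What to allow for on a next step of this class computed alike: 0.5 kcal/mol around the barrier at B3LYP/def2-SVP with the class's median added, as in eight of ten or more of these steps. For this step too the sum came within the allowance: 50.7 kcal/mol, 0.3 kcal/mol from its barrier at B3LYP-D3(BJ)/def2-SVP; without the median added the miss is 0.9 kcal/mol; this step is one of the 125 steps counted.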